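Begin with what the forecaster could see, and what not. It had the structures in front of it, the bonds that change, the level and the medium. It had no number from the calculation: no energy, no distance, no charge. The drawing is this: `[CH:6]#[N+:9][S-:4].CC(C)OC(=O)[CH:2]=[CH2:1]>>CC(C)OC(=O)[C@H:2]1[S:4][N:9]=[CH:6][CH2:1]1`.

The step drawn here, read from left to right, is a 1,3-dipolar cycloaddition of a nitrile sulfide to an alkene.

Partner A is `[CH:6]#[N+:9][S-:4]`, which bears S4, C6 and N9, and partner B is `[CH2:1]=[CH:2]C(=O)OC(C)C`, which bears C1 and C2.

What can you read off the drawing by eye? In partner A, C6 carries one hydrogen and is triply bonded to N9. N9 bears the positive formal charge, and S4, joined to N9, bears the negative one. In partner B, C1 is the methylene end of the double bond, and C2 carries the ester group. Two bonds form, C6-C1 and S4-C2, and C1-C2 drops to a single bond while C6-N9 drops to a double bond. The product holds a five-membered ring.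

Now follow how the forecaster reasoned from there. The forecaster reasoned that the ester group on C2 would pull electron density out of the double bond and put the largest lobe of the acceptor orbital on C1. The forecaster expected C6 to supply the electrons, and it reasoned that C6-C1 would be the leading contact. The forecaster pictured sulfur as a large soft atom with a long bonding radius, and it pictured C2 as the substituted carbon. S4-C2 should therefore be much longer than C6-C1 at the transition state.

What about the height of the barrier? The forecaster judged partner A to be a reactive dipole and partner B an activated alkene, and it expected a lower barrier than with an unactivated alkene. And the position of the transition state? The forecaster reasoned that turning two pi bonds into two sigma bonds and a stable ring would release a great deal of energy. From that it concluded that the transition state would be early, with both forming bonds still long.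

Now let the calculation speak, and you need its footing before any energy. The level is ωB97X-D/def2-TZVP//B3LYP-D3(BJ)/def2-SVP in the gas phase and the energies are given in electronic energy with zero-point energy, unless something else is named; a barrier is counted from the complex of the two partners.

How high is the climb, then? The calculation gives a 14.5 kcal/mol barrier in electronic energy with zero-point energy above the complex of the two partners at ωB97X-D/def2-TZVP//B3LYP-D3(BJ)/def2-SVP in the gas phase. The blind forecast of 12.0 kcal/mol for the barrier in electronic energy with zero-point energy above the complex of the two partners at ωB97X-D/def2-TZVP//B3LYP-D3(BJ)/def2-SVP in the gas phase came out 2.5 kcal/mol too low.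

And where does the path end? At its far end stands a reaction energy in electronic energy with zero-point energy between the minima at the two ends of the path at ωB97X-D/def2-TZVP//B3LYP-D3(BJ)/def2-SVP in the gas phase that comes to -39.8 kcal/mol. Is there a stop on the way? Along the path the bonds change in one stage.

Take the saddle point next, one forming bond at a time. The optimised structure has a C6-C1 distance of 2.24 Å at the transition state. The forecast of 2.20 Å for C6-C1 came out 0.04 Å too short, which counts as a hit.

Now the contact at sulfur. Here the same structure has an S4-C2 distance of 2.88 Å. The forecast of 2.70 Å for S4-C2 came out 0.18 Å too short.

For scale, look at the finished ring, which has a C6-C1 distance of 1.51 Å at the product end of the path and an S4-C2 distance of 1.88 Å.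

What does it cost to bring each partner into its shape at the saddle point? The electronic distortion energy of partner B at B3LYP-D3(BJ)/def2-SVP in the gas phase, 2.8 kcal/mol, is smaller than that of partner A, 10.4 kcal/mol. Against that cost stands an electronic interaction energy of -12.9 kcal/mol between the two distorted partners at the transition state at B3LYP-D3(BJ)/def2-SVP in the gas phase.

Which pair of frontier orbitals lies closer? The gap from the HOMO of partner B to the LUMO of partner A at B3LYP-D3(BJ)/def2-SVP, 6.9 eV, is larger than the gap from the HOMO of partner A to the LUMO of partner B at B3LYP-D3(BJ)/def2-SVP, 4.9 eV.

Which way has charge moved? You need a definition here: by bond order is meant the Wiberg bond order in the IAO basis, by charge the IAO charge, at B3LYP-D3(BJ)/def2-SVP. Partner A has given up 0.06 e of charge at the transition state, and partner B has taken up 0.06 e of charge at the transition state. Atom by atom, S4 goes from a charge of -0.11 e on S4 at the reactant end of the path to a charge of 0.05 e on S4 at the transition state. For C1 the pair is a charge of -0.22 e on C1 at the reactant end of the path and a charge of -0.27 e on C1 at the transition state.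

Last question: how far have the bonds come? The saddle point shows C6-C1 with a bond order of 0.27 and S4-C2 with a bond order of 0.18. Beside them stand the bonds of the two partners, with C6-N9 with a bond order of 2.25 and C1-C2 with a bond order of 1.65. On average the two forming bonds stand at 24% of their change in bond order. The blind forecast that the transition state would be early holds: this is an early transition state.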